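`CN(C)[C@@H]1CC[C@@H](c2c[nH]c3c2ccc[c:1]3[Br:3])C1.[Cu:5]<-1([N:6]2CCCC2=[O:2])<-[NH](CC[NH:4]1C)C`

The indole skeleton, the cyclopentane ring carrying the dimethylamino group, the diamine on Cu5 and the pyrrolidinone ring bonded through N6 all pass through this step with their own frameworks unchanged. The partners are a bromoindole and a copper complex: `CN(C)[C@@H]1CC[C@@H](c2c[nH]c3c2ccc[c:1]3[Br:3])C1.[Cu:5]<-1([N:6]2CCCC2=[O:2])<-[NH](CC[NH:4]1C)C>>[Cu:5]<-1(<-[NH](CC[NH:4]1C)C)([N:6]1CCCC1=[O:2])([Br:3])[c:1]1cccc2c1[nH]cc2[C@@H]1CC[C@H](C1)N(C)C`. Arrows in the drawing mark ligands that give both electrons of the bond. The two drawn molecules make up a single complex at the start. At the start Cu5 carries dimethylethylenediamine and a deprotonated pyrrolidinone. C1 belongs to the benzene ring of the indole and carries Br3, and the neighbouring ring-fusion carbon bears the indole nitrogen with its hydrogen. The aryl halide is not yet bound to Cu5 at the start, and its approach is part of the climb. As the drawing has it, Cu5-C1 and Cu5-Br3 form, and C1-Br3 breaks. What happens here is the cleavage of an aryl-halogen bond at a neutral copper complex, an oxidative addition. The complex was taken as a singlet throughout. Behind both geometries and energies stands the neural network potential OrbMol v2. H4 sits on a nitrogen of the diamine, and O2 is the carbonyl oxygen of the pyrrolidinone ring, the pair whose separation is followed along the path.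

The forecaster saw the structures, the type of step, the method and a remark on the start, but no number. The forecaster judged Cu5 electron-rich, with the anionic amide nitrogen N6 as the strong donor beside the neutral amines, and it expected that nitrogen to push charge into the breaking bond. It reasoned that the soft, flexible diamine chelate could stretch an arm as the metal took on its new ligands, easing the crowding without offering strong stabilisation. It judged C1 an unactivated, electron-rich aromatic carbon on a ring that gave little help in accepting charge, and it therefore expected a substantial barrier, with the indole nitrogen-hydrogen adding bulk at the ortho position yet perhaps offsetting part of the cost through a hydrogen bond to O2 or Br3. It gave the remote amine almost no role. It counted the loss of the loose contact at the start and the distortion of the complex as part of the climb, and it reasoned that charge separation at the transition state earned little reward in the gas phase. The forecaster expected a crowded, energetic product in which the new bonds to Cu5 did not fully repay the broken carbon-bromine bond, which made the step uphill. From that uphill course it inferred a fairly late saddle point, with Cu5-C1 almost formed and C1-Br3 well stretched.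

The calculation followed the same atoms along the whole path. In the reactant form C1-Br3 is 1.90 Å, at the saddle point 2.25 Å, in the product form 3.14 Å. The forecast of 2.30 Å for C1-Br3 in the transition state turned out 0.05 Å too long. Cu5-C1 is 2.04 Å in the transition state and 1.90 Å in the product form. On Cu5-C1 at the transition state the forecaster said 2.02 Å, which is 0.02 Å too short. Cu5-Br3 is 2.38 Å both at the saddle point and in the product form. The angle C1-Cu5-Br3 is 61° at the saddle point and 94° in the product form. The angle N6-Cu5-C1 runs from 97° in the transition state to 81° in the product form. At the transition state Cu5-N6 is 1.97 Å, in the product form 1.89 Å. In the reactant form the distance H4···O2 is 1.9 Å, at the transition state 1.9 Å, in the product form 2.0 Å.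

OrbMol v2 was fitted to ωB97M-V/def2-TZVPD; a small network taught at that level on similar steps corrected its electronic energies. Zero-point energy is left out of the electronic energies. Energies are gas-phase electronic energy, counted from the starting minimum, unless said otherwise. This step carries a 14.1 kcal/mol barrier in electronic energy. The start is one located arrangement of the partners, in one conformer, which need not be the lowest. The guess for the barrier in electronic energy, 28.0 kcal/mol, was 13.9 kcal/mol too high. The second minimum sits 4.1 kcal/mol above the first in electronic energy. For end minus start in electronic energy the forecast was 13.0 kcal/mol, 8.9 kcal/mol too high. The saddle point lies at 10.0 kcal/mol in electronic energy for the reverse step. Thermal terms stem from the uncorrected potential. The same path then carries 14.1 kcal/mol as the free energy of activation at 298 K and one atmosphere (low modes treated after Grimme), and in free energy at 298 K the end lies at 4.1 kcal/mol against the start.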